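Take a look at the step on the board, because we begin with the bonds that have to be made and broken: `C[C:9](=[O:1])[OH:10].C[C:11](=[CH2:6])[CH:4]([OH:7])[NH2:5]>>C[C:9]([O:1][CH2:6][CH:11](C)[CH:4]=[O:7])=[O:10].[NH3:5]`. Three bonds form: C11-H7, N5-H10 and C6-O1. Three bonds break: O7-H7, C4-N5 and O10-H10. Can you see where the two hydrogens go? H10 moves from O10 to N5, and H7 moves from O7 to C11. Now look at the heavy atoms. C4-O7 rises to a double bond, and so does C9-O10. C9-O1 drops to a single bond, and so does C11-C6. You end up with an ester that carries an aldehyde group, plus ammonia.

Where do the structures come from? The saddle point and the minima on both sides were optimised at B3LYP-D3(BJ)/def2-SVP, and every other level here is a single point on those geometries. That leaves two questions for you. How high is the barrier at the geometry's own level, and what does each of the other levels give for it?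

Let's set the convention: what follows is electronic energy at B3LYP-D3(BJ)/def2-SVP in the gas phase wherever nothing else is named, with each barrier counted from the separated molecules. For this step, the calculation finds a 46.8 kcal/mol barrier in electronic energy above the separated molecules at B3LYP-D3(BJ)/def2-SVP in the gas phase. Across the whole reaction, it gives a -5.9 kcal/mol reaction energy in electronic energy between the separate, relaxed molecules of the two sides at B3LYP-D3(BJ)/def2-SVP in the gas phase.

Now for the single points, starting with the one on the same basis set. There you get a 52.3 kcal/mol barrier in electronic energy above the separated molecules at B3LYP/def2-SVP//B3LYP-D3(BJ)/def2-SVP in the gas phase. Its value for the whole reaction is a -4.3 kcal/mol reaction energy in electronic energy between the separate, relaxed molecules of the two sides at B3LYP/def2-SVP//B3LYP-D3(BJ)/def2-SVP in the gas phase. What does the dispersion term do here? At B3LYP-D3(BJ)/def2-SVP, in electronic energy, the D3(BJ) dispersion term lowers the barrier, counted from the separated molecules, by 5.5 kcal/mol.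

Two levels remain, so take them one at a time. The next single point yields a 54.7 kcal/mol barrier in electronic energy above the separated molecules at M06-2X/def2-TZVP//B3LYP-D3(BJ)/def2-SVP in the gas phase. Set that beside the geometry's own level: in electronic energy in the gas phase, the change from B3LYP-D3(BJ)/def2-SVP to M06-2X/def2-TZVP//B3LYP-D3(BJ)/def2-SVP raises the barrier, counted from the separated molecules, by 7.9 kcal/mol. For the two sides of the reaction, you read a -3.7 kcal/mol reaction energy in electronic energy between the separate, relaxed molecules of the two sides at M06-2X/def2-TZVP//B3LYP-D3(BJ)/def2-SVP in the gas phase.

And the last level? Here the saddle point stands at a 53.4 kcal/mol barrier in electronic energy above the separated molecules at ωB97M-V/def2-TZVP//B3LYP-D3(BJ)/def2-SVP in the gas phase. Once more, take the shift: in electronic energy in the gas phase, the change from B3LYP-D3(BJ)/def2-SVP to ωB97M-V/def2-TZVP//B3LYP-D3(BJ)/def2-SVP raises the barrier, counted from the separated molecules, by 6.6 kcal/mol. The step closes with a -5.1 kcal/mol reaction energy in electronic energy between the separate, relaxed molecules of the two sides at ωB97M-V/def2-TZVP//B3LYP-D3(BJ)/def2-SVP in the gas phase.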